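The ring of atoms in which the bonds change belongs to the saddle point of `C[N:8]=[N+:3]=[N-:6].COC(C[C:9]#[CH:5])OC>>COC(C[c:9]1[n:8](C)[n:3][n:6][cH:5]1)OC`: five reacting atoms, N8, N3, N6, C5 and C9. The step drawn here, read from left to right, is a 1,3-dipolar cycloaddition of an azide to an alkyne. The azide `C[N:8]=[N+:3]=[N-:6]` carries a methyl group on N8; N3 is its central atom, with the formal positive charge, and N6 is its terminal atom, with the formal negative charge. The alkyne `[CH:5]#[C:9]CC(OC)OC` has a hydrogen on C5 and, on C9, a methylene group linked to a carbon that bears two methoxy groups. Two new bonds must form, N8-C9 and N6-C5. In the product, N8 keeps its methyl group and is bonded to C9, which keeps the side chain, while C5 keeps its hydrogen and is bonded to N6. The triple bond C9-C5 of the alkyne has become a ring bond of the product.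

The saddle point and the minima on both sides were optimised at B3LYP-D3(BJ)/def2-SVP, and every other level in this paragraph is a single point on those geometries. How high is the saddle point above the two separated molecules, what is the energy difference between the two sides of the step, and how far do these numbers differ from level to level? What follows is electronic energy at B3LYP-D3(BJ)/def2-SVP in the gas phase wherever nothing else is named, with each barrier counted from the separated molecules. The calculation puts the climb to the saddle point at a 13.2 kcal/mol barrier in electronic energy above the separated molecules at B3LYP-D3(BJ)/def2-SVP in the gas phase. For the two sides of the step, it finds a reaction energy in electronic energy between the separate, relaxed molecules of the two sides at B3LYP-D3(BJ)/def2-SVP in the gas phase that comes to -77.8 kcal/mol.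

The next single point changes the basis set alone. Its result for the saddle point is a 17.3 kcal/mol barrier in electronic energy above the separated molecules at B3LYP-D3(BJ)/def2-TZVP//B3LYP-D3(BJ)/def2-SVP in the gas phase. With B3LYP-D3(BJ)/def2-SVP as the reference, B3LYP-D3(BJ)/def2-TZVP//B3LYP-D3(BJ)/def2-SVP gives a barrier, counted from the separated molecules, that is 4.1 kcal/mol higher, in electronic energy in the gas phase. The two sides of the step here have a reaction energy in electronic energy between the separate, relaxed molecules of the two sides at B3LYP-D3(BJ)/def2-TZVP//B3LYP-D3(BJ)/def2-SVP in the gas phase that comes to -69.0 kcal/mol.

The remaining level differs in functional and basis set alike. This single point yields a 19.1 kcal/mol barrier in electronic energy above the separated molecules at M06-2X/6-311+G(d,p)//B3LYP-D3(BJ)/def2-SVP in the gas phase. With B3LYP-D3(BJ)/def2-SVP as the reference, M06-2X/6-311+G(d,p)//B3LYP-D3(BJ)/def2-SVP gives a barrier, counted from the separated molecules, that is 5.9 kcal/mol higher, in electronic energy in the gas phase. For the two sides of the step, the same single points yield a reaction energy in electronic energy between the separate, relaxed molecules of the two sides at M06-2X/6-311+G(d,p)//B3LYP-D3(BJ)/def2-SVP in the gas phase that comes to -77.1 kcal/mol.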